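`N#CC[C@:8]1([F:7])[N:4]=[N:3]1>>N#CC[C:8][F:7].[N:4]#[N:3]`

`CC(=O)OCC[C@@:8]1(F)[N:4]=[N:3]1>>CC(=O)OCC[C:8]F.[N:4]#[N:3]`

As drawn, from left to right, either reaction is a loss of dinitrogen from a diazirine to a carbene.

The single change between the two structures is the group on the methylene carbon bonded to C8: a cyano group in the cyano member, an acetoxymethyl group in the acetoxymethyl member. This group stands one atom away from the reacting atoms, not on C8 but on a neighbour of C8, and the methylene carbon that separates them is common to both members. In the acetoxymethyl member, the group's own methylene carbon carries the single-bonded oxygen of an acetate ester. Each reactant has a three-membered ring of C8, N3 and N4, with a double bond between N3 and N4. Outside the ring, C8 carries a fluorine atom and the methylene carbon. In both reactions the bonds C8-N4 and C8-N3 break, and no new bond forms between separate atoms. The double bond of the ring becomes the triple bond between N4 and N3 in the departing dinitrogen. C8 remains as the carbene carbon, bonded to fluorine and to the methylene carbon, and the cyano or acetoxymethyl group stays in its drawn place on the carbene fragment.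

The level and the medium stay the same throughout: B3LYP-D3(BJ)/def2-SVP, in the gas phase; no structure is optimised anew for the other kind of energy: geometries and harmonic frequencies are those of B3LYP-D3(BJ)/def2-SVP; both members' barriers are counted from the reactant at its lowest located minimum; two barriers that lie 1.0 kcal/mol or less apart count as too close to call; the free energies are for 298.15 K, each molecule taken as an ideal gas at 1 atm.

The barriers in electronic energy are 36.3 kcal/mol for the cyano member and 35.9 kcal/mol for the acetoxymethyl member, a gap of 0.4 kcal/mol: too close to call.

In free energy, the cyano member has a barrier of 34.0 kcal/mol and the acetoxymethyl member one of 32.8 kcal/mol; between the two lies a gap of 1.2 kcal/mol, the acetoxymethyl member being the lower.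

With the change of the kind of energy the cyano member's barrier moves by -2.3 kcal/mol and the acetoxymethyl member's by -3.1 kcal/mol; with its sign, as the acetoxymethyl member's barrier less the cyano member's, the gap reads -0.4 kcal/mol and then -1.2 kcal/mol: a move of 0.8 kcal/mol.

Taking the counted pairs of the class together, 102 pairs of 78 reactions, the sizes of the moves have these medians: 2.3 kcal/mol for a barrier, 0.5 kcal/mol for a gap; for eight of ten gaps the move is 1.2 kcal/mol or less; of the 60 pairs whose gap is called in electronic energy, the order is kept in free energy by 50, turned round by none and too close to call for 10; the count holds this pair too.

As for a further pair of this class, the gap in free energy is usually found within 1.2 kcal/mol of the gap in electronic energy; a single barrier is another matter: its median move, 2.3 kcal/mol, is at least twice the gap's, 0.5 kcal/mol; none of these numbers says how accurate the harmonic treatment is.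

This pair's gap moves by 0.8 kcal/mol, within the 1.2 kcal/mol that eight of ten keep; too close to call in electronic energy, the pair's order is called in free energy: the acetoxymethyl member has the lower barrier.

How often such an estimate holds was counted on some computed cases of the class; for further cases it may hold less often.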